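Look at the reactant with me, `C[C:7](=[C:6]=[O:1])[CH2:2][N:5](C)C`, and read what sits where. C7 carries a methyl group, it is doubly bonded to C6, and C6 in turn is doubly bonded to O1. On the other side of C7 hangs the methylene carbon C2, and C2 holds the nitrogen N5, which bears two methyl groups of its own. Now read the product, `C[C:7]([C:6](=[O:1])[N:5](C)C)=[CH2:2]`. Where is the nitrogen now? It sits on C6, next to O1, and C2 has become a terminal methylene end.

What has to happen, then? N5-C6 forms. C2-N5 breaks. C7-C6 drops to a single bond, and C2-C7 rises to a double bond. The dimethylamino group simply moves from one neighbour of C7 to the other. Which atoms take part at the saddle point? N5, C6, C7 and C2, and there the reacting atoms form a ring of four atoms.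

The saddle point and the minima on both sides of it were optimised at B3LYP-D3(BJ)/def2-SVP; every other level you will hear about is a single point on those geometries. Before any energy, fix the convention: barriers are counted from the minimum at the reactant end of the path; unless something else is named they are given in electronic energy, in the gas phase, at B3LYP-D3(BJ)/def2-SVP.

Here are the questions to keep open. How much does the barrier of this step move when you change the level? Which way does it move each time? And does the energy of reaction move along with it?

Take the shifts one level after another. For the level with the same basis set, set against B3LYP-D3(BJ)/def2-SVP, B3LYP/def2-SVP//B3LYP-D3(BJ)/def2-SVP moves the barrier, counted from the minimum at the reactant end of the path, by 0.9 kcal/mol, which counts as about the same, both in electronic energy in the gas phase. Next in line, set against B3LYP-D3(BJ)/def2-SVP, M06-2X/def2-TZVP//B3LYP-D3(BJ)/def2-SVP raises the barrier, counted from the minimum at the reactant end of the path, by 4.7 kcal/mol, both in electronic energy in the gas phase. For the remaining level, set against B3LYP-D3(BJ)/def2-SVP, ωB97M-V/def2-TZVP//B3LYP-D3(BJ)/def2-SVP raises the barrier, counted from the minimum at the reactant end of the path, by 3.4 kcal/mol, both in electronic energy in the gas phase.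

How high is the climb itself? In the same order of levels, on the geometries optimised at B3LYP-D3(BJ)/def2-SVP, the saddle point's and those of the minima on both sides, the barrier in electronic energy above the minimum at the reactant end of the path in the gas phase comes to 32.1 kcal/mol at B3LYP-D3(BJ)/def2-SVP, 33.0 kcal/mol at B3LYP/def2-SVP, 36.8 kcal/mol at M06-2X/def2-TZVP and 35.5 kcal/mol at ωB97M-V/def2-TZVP.

What about the two ends of the path? At the geometry's own level the computed result is a reaction energy in electronic energy between the minima at the two ends of the path at B3LYP-D3(BJ)/def2-SVP in the gas phase that comes to -23.9 kcal/mol. The second level on our list yields a reaction energy in electronic energy between the minima at the two ends of the path at B3LYP/def2-SVP//B3LYP-D3(BJ)/def2-SVP in the gas phase that comes to -23.5 kcal/mol. Then you meet a reaction energy in electronic energy between the minima at the two ends of the path at M06-2X/def2-TZVP//B3LYP-D3(BJ)/def2-SVP in the gas phase that comes to -22.0 kcal/mol. The list closes with a reaction energy in electronic energy between the minima at the two ends of the path at ωB97M-V/def2-TZVP//B3LYP-D3(BJ)/def2-SVP in the gas phase that comes to -22.2 kcal/mol.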